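`O=[CH:5][O:7]N[CH:2]=[O:6]`

The single change between the two structures is the group on C2: a hydrogen in `[O:6]=[CH:2]N[O:7][CH:5]=O`, an amino group in `N[C:2](=[O:6])N[O:7][CH:5]=O`. C2 is itself a reacting atom, the carbonyl carbon that carries O6 and is joined through nitrogen to O7. The labelled reaction of the hydrogen member, `O=[CH:5][O:7]N[CH:2]=[O:6]>>O=[CH:5][O:6][C@@H:2]1N[O:7]1`, gives the bookkeeping for both members. C2-O7 forms and closes a three-membered ring of C2, nitrogen and O7. The formyl carbon C5 is handed across: C5-O7 breaks and C5-O6 forms. C2-O6 drops to a single bond. The reacting atoms C2, O6, C5 and O7 form a ring of four atoms at the transition state. The varied group therefore sits directly on an atom that takes up a new bond. How high is the barrier in each member, and which way does the amino group move it? How far has each of the three bonds come at the saddle point, and what charge sits on the four ring atoms?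

For the energies, the level is ωB97M-V/def2-TZVP//B3LYP-D3(BJ)/def2-SVP in the gas phase and the energies are given in electronic energy, unless something else is named; a barrier is counted from the minimum at the reactant end of the path. The calculation gives the following effect of the change: from the hydrogen member to the amino member the barrier in electronic energy above the minimum at the reactant end of the path at ωB97M-V/def2-TZVP//B3LYP-D3(BJ)/def2-SVP in the gas phase goes down by 7.2 kcal/mol, from 63.9 kcal/mol to 56.7 kcal/mol.

For the transition states, charges are IAO charges and bond orders are Wiberg bond orders in the IAO basis, at B3LYP-D3(BJ)/def2-SVP. The amino group stands on C2. The bond to ask about at the outset is C2-O7, and the calculation finds that the share of its change in bond order that C2-O7 has made at the transition state of the hydrogen member, 54%, is larger than that at the transition state of the amino member, 34%. The transfer of the formyl group comes next. On the side that is given up, the share of its change in bond order that C5-O7 has made at the transition state of the hydrogen member, 55%, is smaller than that at the transition state of the amino member, 72%. On the side that takes C5 up, the share of its change in bond order that C5-O6 has made at the transition state of the amino member, 66%, is larger than that at the transition state of the hydrogen member, 36%. Within the hydrogen member, at the transition state of the hydrogen member, C5-O7 and C2-O7 are about equally far along, and at the transition state of the hydrogen member, C5-O7 is further along than C5-O6. Within the amino member, C5-O7 is further along than C2-O7 at the transition state of the amino member, and C5-O6 is further along than C2-O7 at the transition state of the amino member. As to the place of the saddle point on the path, the transition state is central in both members.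

The charges on the four ring atoms are taken in turn, beginning at the substituted carbon, where the charge on C2 at the transition state of the amino member, 0.54 e, is more positive than that at the transition state of the hydrogen member, 0.38 e. For the oxygen that closes the small ring, the charge on O7 at the transition state of the hydrogen member, -0.30 e, is more positive than that at the transition state of the amino member, -0.47 e. For the carbonyl oxygen that receives the formyl group, the charge on O6 at the transition state of the hydrogen member, -0.47 e, is more negative than that at the transition state of the amino member, -0.38 e. For the migrating carbon, the charge on C5 at the transition state of the hydrogen member, 0.39 e, and that at the transition state of the amino member, 0.40 e, are about the same.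

Where does the step end in each member? By the calculation, the reaction energy in electronic energy between the minima at the two ends of the path at ωB97M-V/def2-TZVP//B3LYP-D3(BJ)/def2-SVP in the gas phase for the amino member, 32.8 kcal/mol, is higher than that for the hydrogen member, 25.1 kcal/mol.

Does the progress of C2-O7 at the transition state go along with the barrier in this pair? In this pair the lower barrier in electronic energy above the minimum at the reactant end of the path at ωB97M-V/def2-TZVP//B3LYP-D3(BJ)/def2-SVP in the gas phase goes with the smaller share of its change in bond order that C2-O7 has made at the transition state.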